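Notes to self on one step. The forecaster had the structures, the bonds that change, the level, the medium and the question; it had none of the numbers of the calculation. Everything in the first part of these notes therefore comes from the drawings alone.

The reaction as drawn: `Cl[C:3]([CH:6]=[CH2:8])=[CH2:1].C/[N:9]=[CH:5]/c1ccncc1>>C[N:9]1[CH2:8][CH:6]=[C:3](Cl)[CH2:1][C@@H:5]1c1ccncc1`.

The step drawn here, read from left to right, is a hetero-Diels-Alder reaction of a diene with a heterodienophile.

Partner A is `[CH2:8]=[CH:6][C:3](=[CH2:1])Cl`, which bears C1, C3, C6 and C8, and partner B is `C/[N:9]=[CH:5]/c1ccncc1`, which bears C5 and N9.

Reading the labels: the chlorine sits on C3, an inner carbon of the four-carbon chain C1, C3, C6, C8, and C1 and C8 are the two ends of that chain. C5 carries the pyridyl ring and N9 carries the methyl group. Two bonds form, C1-C5 and C8-N9, and they close a ring of six atoms: C1, C3, C6, C8, N9, C5. In the drawn product C3-C6 rises to a double bond, C1-C3 and C6-C8 each drop to a single bond, and C5-N9 drops to a single bond as well. The chlorine stays on C3.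

The forecaster judged C5 to be the electrophilic end of the imine. It thought that the pyridyl ring and the electronegative nitrogen would leave the imine electron-poor. The forecaster reasoned that the chlorine would make C1 the slightly more nucleophilic end of the diene. It argued that C1-C5 should therefore be further advanced at the transition state than C8-N9. The forecaster expected C8 to be a poorly nucleophilic end, and it expected N9 to reach bonding distance later. A short C1-C5 and a noticeably longer C8-N9 were what it expected at the saddle point. The forecaster reasoned that the lack of a Lewis acid or a protonated imine would keep the barrier up. It expected the pyridyl ring to help, and it expected the methyl group and the chlorine to add little. The forecaster concluded that the transition state should be central, with one bond part formed and the other still long.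

Now the calculation, beginning with the climb. The setting, unless another is named: enthalpy, ωB97X-D/def2-SVP//B3LYP-D3(BJ)/def2-SVP, the gas phase, with a barrier measured from the separated molecules. The transition state computed for this step is the endo one. With the saddle point and the minima on both sides kept as optimised at B3LYP-D3(BJ)/def2-SVP, the barrier in enthalpy above the separated molecules in the gas phase comes to 16.8 kcal/mol at B3LYP-D3(BJ)/def2-SVP, 20.6 kcal/mol at M06-2X/6-311+G(d,p), 23.0 kcal/mol at M06-2X/def2-TZVP, 22.8 kcal/mol at ωB97X-D/6-311+G(d,p) and 20.8 kcal/mol at ωB97X-D/def2-SVP. The blind forecast of 26.0 kcal/mol for the barrier in enthalpy above the separated molecules at ωB97X-D/def2-SVP//B3LYP-D3(BJ)/def2-SVP in the gas phase was 5.2 kcal/mol too high.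

The step as a whole comes to a -36.1 kcal/mol reaction energy at ωB97X-D/def2-SVP//B3LYP-D3(BJ)/def2-SVP in the gas phase, in enthalpy, between the separate, relaxed molecules of the two sides. Continuum solvent models come next, toluene and then acetonitrile. The barrier, counted from the separated molecules, moves by 0.1 kcal/mol on the way from the gas phase into the SMD (solvation model based on density) continuum model of toluene, at B3LYP-D3(BJ)/def2-SVP, in electronic energy: the two values count as about the same. The barrier, counted from the separated molecules, falls by 1.1 kcal/mol on the way from the gas phase into the SMD (solvation model based on density) continuum model of acetonitrile, at B3LYP-D3(BJ)/def2-SVP, in electronic energy.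

On to the frontier orbitals of the two partners. The gap from the HOMO of partner B to the LUMO of partner A at B3LYP-D3(BJ)/def2-SVP, 5.7 eV, is larger than the gap from the HOMO of partner A to the LUMO of partner B at B3LYP-D3(BJ)/def2-SVP, 4.9 eV.

Now the geometry of the saddle point. On the carbon-carbon side of the ring closure there is a C1-C5 distance of 2.49 Å at the transition state. The forecast of 2.15 Å for C1-C5 was 0.34 Å too short. On the carbon-nitrogen side there is a C8-N9 distance of 1.87 Å. The forecast of 2.50 Å for C8-N9 was 0.63 Å too long. The reference values are a C1-C5 distance of 1.55 Å at the product end of the path and a C8-N9 distance of 1.46 Å.

Bond orders next. The charges are IAO charges and the bond orders are of Wiberg's kind, in the IAO basis, at B3LYP-D3(BJ)/def2-SVP. The two new bonds carry a C1-C5 bond order of 0.24 at the transition state and a C8-N9 bond order of 0.55. The bonds inside partner A carry a C1-C3 bond order of 1.51, a C6-C8 bond order of 1.35 and a C3-C6 bond order of 1.36. The bond inside partner B carries a C5-N9 bond order of 1.49. Between the partners, partner B has given up 0.03 e of charge at the transition state, and partner A has taken up 0.03 e of charge at the transition state.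

Now how far the step has come. C1-C5 has made 24% of its change in bond order at the transition state, and C8-N9 has made 54% of its change in bond order. The forecast that C1-C5 would be further advanced than C8-N9 does not hold. On average the two forming bonds stand at 39% of their change in bond order. The balance of the two is expressed by a synchronicity of 0.62 at the transition state. The path runs in one stage, and along the path C8-N9 changes before C1-C5. The blind forecast that the transition state would be central does not hold: this is an early transition state. For steps much like this one the more reliable ωB97M-V/def2-TZVP puts the reaction energy about 6 kcal/mol higher than ωB97X-D/def2-SVP does, which would make it about -30 kcal/mol in enthalpy for this step.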